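Student: In `C=C(C)N=[C:1]=[O:2].N=[CH2:3]>>[H]/N=[CH:3]\[C:1](=N/C(=C)C)[OH:2]`, of the bonds that form or break, which has come furthest at the transition state: the new bond between the isocyanate carbon and the imine carbon, or one of the two bonds to the migrating hydrogen?

Tutor: As drawn, an isocyanate bearing an isopropenyl group on nitrogen meets the simplest imine, a methylene group doubly bonded to an imino nitrogen. C1-C3 forms, O2-H3 forms and C3-H3 breaks, and the reacting atoms close a ring of four atoms at the transition state. The product holds a hydroxyl group on the former isocyanate carbon. In the calculation, where the path begins, the two partners lie side by side in one complex.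

In the order reactant end of the path, transition state, product end, the bonds that change have these Wiberg orders (IAO basis, at B3LYP-D3(BJ)/def2-SVP): C1-C3 0.00, 0.80, 0.99; O2-H3 0.00, 0.30, 0.85; C3-H3 0.94, 0.42, 0.00; C1-O2 1.85, 1.41, 1.07.

C1-C3 joins the central carbon of the isocyanate group to the carbon of the imine, and O2-H3 is the bond of the hydroxyl group in the product; of the bonds that form or break, C1-C3, which forms, has come furthest at the transition state, 81% of its change in bond order, and O2-H3, which forms, least, 35%.

Again reactant end, transition state, product end of the path: the named atoms' IAO charges, at B3LYP-D3(BJ)/def2-SVP, in e: C3 -0.08, -0.19, -0.01; H3 0.11, 0.29, 0.35; O2 -0.37, -0.47, -0.44; C1 0.51, 0.40, 0.31.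

C3 is the imine carbon, with the imino nitrogen beside it, and of the three places it is at the transition state that C3 is most negative: by 0.11 e against the reactant end of the path, by 0.18 e against the product end. H3 is one of the two hydrogens on that carbon, the one found on the oxygen of the product, and among the named atoms H3 has become more positive by 0.18 e on the way to the transition state, more than any other. Summed without regard to sign, the charge on the named atoms is larger at the transition state than at either end of the path. Added up over the changing bonds that end at one atom, the Wiberg orders at the reactant end of the path, at the transition state and at the product end come to: C3 (C1-C3 and C3-H3): 0.94, 1.22, 0.99, highest at the transition state; H3 (O2-H3 and C3-H3): 0.94, 0.72, 0.85, lowest at the transition state.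

For this passage of H3 across the ring of four atoms the calculation finds a 78.2 kcal/mol barrier in electronic energy above the separated molecules at ωB97M-V/def2-TZVP//B3LYP-D3(BJ)/def2-SVP in the gas phase.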